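Student: People quote "the barrier" for this azide and alkene, but which number is that, and how high is it?

Tutor: Read the two partners first. In `N#Cc1ccc([N:1]=[N+:5]=[N-:7])cc1`, N1 carries an aryl ring with a cyano group para to the azide, and N7 stands free at the end of the chain. In `N#CC[CH:8]=[CH2:2]`, C8 carries a cyanomethyl group and C2 is a bare methylene end. The whole step as drawn is `N#Cc1ccc([N:1]=[N+:5]=[N-:7])cc1.N#CC[CH:8]=[CH2:2]>>N#CC[C@@H:8]1[N:1](c2ccc(C#N)cc2)[N:5]=[N:7][CH2:2]1`. Two bonds form, N1-C8 and N7-C2, and they close a ring of five atoms. As drawn, from left to right, this step is a 1,3-dipolar cycloaddition of an azide to an alkene.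

Before any number, think about what the structures suggest. The forecaster reasoned that the cyano group on the ring would lower the azide's orbitals and help somewhat. The forecaster assumed that the cyanomethyl group would not conjugate with the alkene and would leave it essentially unactivated. From these two points one would expect a barrier in the range of azide additions to simple terminal alkenes. For the overall energy, the forecaster reasoned that turning two pi bonds into two sigma bonds would release energy, and that the three adjacent nitrogens of the ring would give some back through lone-pair repulsion. One would expect the step to run moderately downhill on balance.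

Now to your question. One saddle point can be quoted as several numbers, all correct, and each needs its terms fixed. Unless something else is named, an energy here is an electronic energy at ωB97M-V/def2-TZVP on geometries from B3LYP-D3(BJ)/def2-SVP in the gas phase and a barrier is counted from the separated molecules. On those terms, the calculation finds an 18.4 kcal/mol barrier at ωB97M-V/def2-TZVP//B3LYP-D3(BJ)/def2-SVP in the gas phase, in electronic energy, above the separated molecules. The blind forecast of 22.0 kcal/mol for the barrier in electronic energy above the separated molecules at ωB97M-V/def2-TZVP//B3LYP-D3(BJ)/def2-SVP in the gas phase lies 3.6 kcal/mol over the calculated value.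

Now keep the structures and swap the level: on the geometries optimised at B3LYP-D3(BJ)/def2-SVP, the saddle point's and those of the minima on both sides, the barrier in electronic energy above the separated molecules in the gas phase comes to 12.0 kcal/mol at B3LYP-D3(BJ)/def2-SVP, 15.8 kcal/mol at B3LYP-D3(BJ)/def2-TZVP, 17.0 kcal/mol at M06-2X/6-311+G(d,p), 15.1 kcal/mol at PBE0-D3(BJ)/def2-TZVP and 18.4 kcal/mol at ωB97M-V/def2-TZVP. Each of these can be set against the level that produced the geometries. From B3LYP-D3(BJ)/def2-SVP to B3LYP-D3(BJ)/def2-TZVP//B3LYP-D3(BJ)/def2-SVP the barrier, counted from the separated molecules, rises by 3.8 kcal/mol; both barriers are in electronic energy in the gas phase. Next in the comparison, from B3LYP-D3(BJ)/def2-SVP to M06-2X/6-311+G(d,p)//B3LYP-D3(BJ)/def2-SVP the barrier, counted from the separated molecules, rises by 5.0 kcal/mol; both barriers are in electronic energy in the gas phase. Likewise, from B3LYP-D3(BJ)/def2-SVP to PBE0-D3(BJ)/def2-TZVP//B3LYP-D3(BJ)/def2-SVP the barrier, counted from the separated molecules, rises by 3.1 kcal/mol; both barriers are in electronic energy in the gas phase.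

Where does the step lead? The path closes with a -20.7 kcal/mol reaction energy at B3LYP-D3(BJ)/def2-SVP in the gas phase, in electronic energy, between the minima at the two ends of the path. The same path closes with a -24.4 kcal/mol reaction energy at ωB97M-V/def2-TZVP//B3LYP-D3(BJ)/def2-SVP in the gas phase, in electronic energy, between the minima at the two ends of the path. The separate molecules come to a -30.8 kcal/mol reaction energy at ωB97M-V/def2-TZVP//B3LYP-D3(BJ)/def2-SVP in the gas phase, in electronic energy, between the separate, relaxed molecules of the two sides. The blind forecast of -26.0 kcal/mol for the reaction energy in electronic energy between the separate, relaxed molecules of the two sides at ωB97M-V/def2-TZVP//B3LYP-D3(BJ)/def2-SVP in the gas phase lies 4.8 kcal/mol over the calculated value.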